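On seeing the structures, the forecaster thought of a carbon group walking across a small ring. The starting material is `[H]/N=[CH:7]\[N:9](C)/[C:8](=N/[H])[C:4](=O)O`. In it N9 carries a methyl group and joins two carbons, C7 and C8. C7 is the carbon with a hydrogen and an imine nitrogen. C8 has its own imine nitrogen and holds the carboxyl carbon C4. The products are `C[N:9]=[C:8]=N` and `[H]/N=[CH:7]\[C:4](=O)O`. To get there, C4-C8 breaks, N9-C7 breaks, and C4-C7 forms, so the carboxyl group ends up on C7 and the molecule falls into two parts. The four reacting atoms C7, N9, C8 and C4 make a ring of four atoms at the transition state.

The forecaster reasoned that a shift of this type should be costly. It reasoned that C4 would have to be partly bonded to C7 and C8 at once, with poor overlap. The forecaster argued, mistakenly, that the carboxyl group would offer no lone pair or pi system to bridge the gap, when in fact the group has a C=O pi bond at C4 and lone pairs on its oxygens. It thought that some charge could spread along the amidine part as the new cumulated double bonds develop, and that C4 could carry some negative character on the way. That relief was expected to soften the cost somewhat, but the forecaster judged that the barrier would stay high all the same. For the geometry, the forecaster pictured both breaking bonds as stretched substantially at the saddle point. The forecaster concluded that the transition state should be central.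

Now to the calculation, starting with the geometry. In the optimised starting structure one finds C4-C8 measuring 1.52 Å at the reactant end of the path and N9-C7 measuring 1.40 Å. The carbon-carbon bond that has to go comes next, and the saddle point shows C4-C8 measuring 2.29 Å at the transition state. The forecast of 2.05 Å for C4-C8 was 0.24 Å too short. The carbon-nitrogen bond of the ring is a different matter, with N9-C7 measuring 1.53 Å. For this bond, the forecast of 1.95 Å for N9-C7 was 0.42 Å too long. The new bond appears as C4-C7 measuring 1.75 Å, and the finished product has C4-C7 measuring 1.51 Å at the product end of the path.

How far has each bond come when the top is reached? A word on definitions is needed here: the charges are IAO charges and the bond orders are of Wiberg's kind, in the IAO basis, at B3LYP-D3(BJ)/def2-SVP. By that count, C4-C8 has made 83% of its change in bond order at the transition state, and C4-C7 has made 65% of its change in bond order. As for the ring's carbon-nitrogen bond, N9-C7 has made 29% of its change in bond order. The bond orders themselves say that the bond order of C4-C8 at the transition state, 0.16, is smaller than that of N9-C7, 0.77. The bond from N9 to C8, which stays in the small product, stands at a bond order of 1.51 for N9-C8 at the transition state. Across the set, the three forming and breaking bonds have made 59% of their change in bond order on average. On where the saddle point lies along the path, the blind forecast that the transition state would be central holds: the transition state is central.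

The vibration that carries the molecule over the top has a single imaginary frequency of 651i cm-1, and of the stretching of the three forming and breaking bonds in the imaginary mode, C4-C8 makes up 51%.

What remains is the price of all this. For the energies, the level is M06-2X/def2-TZVP//B3LYP-D3(BJ)/def2-SVP in the gas phase and the energies are given in electronic energy, unless something else is named; a barrier is counted from the minimum at the reactant end of the path. The products lie at a 15.0 kcal/mol reaction energy in electronic energy between the minima at the two ends of the path at M06-2X/def2-TZVP//B3LYP-D3(BJ)/def2-SVP in the gas phase. The climb to the four-atom ring is a barrier in electronic energy above the minimum at the reactant end of the path at M06-2X/def2-TZVP//B3LYP-D3(BJ)/def2-SVP in the gas phase that comes to 88.4 kcal/mol. The blind forecast of 55.0 kcal/mol for the barrier in electronic energy above the minimum at the reactant end of the path at M06-2X/def2-TZVP//B3LYP-D3(BJ)/def2-SVP in the gas phase was 33.4 kcal/mol too low.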